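`O=C(C(F)(F)F)/[CH:4]=[CH:7]/[CH2:6][O:5][CH:3]=[CH2:9]>>O=C(C(F)(F)F)[C@H:4]([CH2:9][CH:3]=[O:5])[CH:7]=[CH2:6]`

`N#CC/[CH:4]=[CH:7]/[CH2:6][O:5][CH:3]=[CH2:9]>>N#CC[C@H:4]([CH2:9][CH:3]=[O:5])[CH:7]=[CH2:6]`

One class holds both reactions shown: taken from left to right as drawn, either one is a Claisen-type [3,3]-sigmatropic rearrangement of an allyl vinyl or allyl aryl ether, sulfide or amine.

One group separates the two reactions: C4 carries a trifluoroacetyl group in the trifluoroacetyl member and a cyanomethyl group in the cyanomethyl member. On the left-hand side of both members stands an ether, with O5 linking a vinyl unit, C3 and C9, to an allyl unit, C6, C7 and C4. The double bonds of that ether are C9-C3 and C7-C4. On the right-hand side the ether is gone: C3 is an aldehyde carbon, C9 is a methylene linking C3 to C4, and C7 and C6 form a terminal vinyl unit on C4. The new bond is C9-C4, and O5-C6 breaks. C3-O5 rises to a double bond, and so does C6-C7. C9-C3 drops to a single bond, and so does C7-C4. The varied group stands directly on C4, one end of the new bond, on both sides of each reaction. In the trifluoroacetyl member its carbonyl carbon is the atom bonded to C4. In the cyanomethyl member that atom is a methylene carbon, which bears the cyano group.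

Two reaction energies within 1.0 kcal/mol of each other are too close to call; otherwise the more negative one is named as the lower; a reaction energy is, for both members, the difference between the reactant and the product, each at its lowest located minimum, left-hand side subtracted from right-hand side; the same structures, those optimised at B3LYP-D3(BJ)/def2-SVP, are used at both levels; only the level changes; the reaction energies stay electronic and in the gas phase.

The trifluoroacetyl member's reaction energy at B3LYP-D3(BJ)/def2-SVP amounts to -13.0 kcal/mol, the cyanomethyl member's to -17.5 kcal/mol; the two differ by 4.5 kcal/mol, with the cyanomethyl member the lower.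

Taken at ωB97M-V/def2-TZVP, the reaction energy is -14.5 kcal/mol in the trifluoroacetyl member's case and -18.1 kcal/mol in the cyanomethyl member's: the cyanomethyl member is lower in reaction energy by 3.6 kcal/mol.

Subtracting the trifluoroacetyl member's reaction energy from the cyanomethyl member's gives the energy of a formal exchange: the cyanomethyl member's reaction forwards, the trifluoroacetyl member's backwards.

The step from B3LYP-D3(BJ)/def2-SVP to ωB97M-V/def2-TZVP changes the reaction energy of the trifluoroacetyl member by -1.5 kcal/mol and that of the cyanomethyl member by -0.6 kcal/mol; the difference was -4.5 kcal/mol and becomes -3.6 kcal/mol: a change of 0.9 kcal/mol.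

From 1,490 reactions of this class 1,459 pairs were formed and counted: 0.7 kcal/mol is the median size of a difference's change, 1.1 kcal/mol that of a reaction energy's shift; in eight pairs out of ten the change is 1.5 kcal/mol or less; a lower member can be named at B3LYP-D3(BJ)/def2-SVP in 1,071 pairs: at ωB97M-V/def2-TZVP the same member is lower in 929, the other in 1, and the call is too close in 141; this pair is part of that count.

In the case of one more pair from this class, take the difference as it stands at B3LYP-D3(BJ)/def2-SVP and use that value at ωB97M-V/def2-TZVP: eight pairs out of ten stay within 1.5 kcal/mol; the ranking is kept in 929 of 1,071 ranked pairs; single reaction energies are shifted more, but less than twice as much: 1.1 kcal/mol against 0.7 kcal/mol in the median; the 1.5 kcal/mol reflects how the differences scatter, not how accurate either level is.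

In this pair the difference changes by 0.9 kcal/mol, within the rule's 1.5 kcal/mol; the cyanomethyl member stays the lower member, at B3LYP-D3(BJ)/def2-SVP and at ωB97M-V/def2-TZVP.

How often such an estimate holds was counted on some computed cases of the class; for further cases it may hold less often.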